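In `COC(=O)[C:4](=[CH2:1])[CH2:6][N:2]=[N+:7]=[N-:8]>>COC(=O)[C:4]([CH2:1][N:8]=[N+:7]=[N-:2])=[CH2:6]`, the central allyl carbon C4 carries a methyl ester group and is joined to two methylene carbons, C1 and C6. The step drawn here, read from left to right, is a [3,3]-sigmatropic shift of an allylic azide (Winstein rearrangement). The molecules on the two sides of this step are the same, though atoms have changed places: the step is degenerate. In the reactant, C1 is a terminal alkene carbon with two hydrogens and a double bond to C4. C6 is a saturated methylene carbon, single-bonded to C4, and it bears the azide group through N2. The azide chain runs N2, N7, N8, drawn with double bonds along it, a formal positive charge on N7 and a formal negative charge on the terminal N8. The six atoms C1, C4, C6, N2, N7 and N8 form an open chain as drawn, with C1 and N8 at its ends. In the step, N8-C1 forms and N2-C6 breaks. C4-C1 drops to a single bond, and C6-C4 rises to a double bond. In the product, the azide group stands on C1 through N8, C6 is the terminal alkene carbon, and the formal negative charge sits on N2, the new end of the azide chain. Geometries from B3LYP-D3(BJ)/def2-SVP; on them electronic energies in the gas phase, barriers from the reactant at its lowest located minimum. This step's barrier reads 26.1 kcal/mol at B3LYP-D3(BJ)/def2-SVP and 23.4 kcal/mol at B3LYP-D3(BJ)/def2-TZVP, a move by -2.7 kcal/mol. Computed alike, 141 steps of its class show a median move of -2.2 kcal/mol; between -2.7 kcal/mol and -1.6 kcal/mol fall eight of ten moves: this step lies at the lower edge of that span. For a next step computed alike expect the barrier at B3LYP-D3(BJ)/def2-TZVP within 0.6 kcal/mol of its barrier at B3LYP-D3(BJ)/def2-SVP plus the class's median: eight of ten or more of the steps counted came within the allowance. With nothing added this step's barriers at B3LYP-D3(BJ)/def2-SVP and at B3LYP-D3(BJ)/def2-TZVP lie 2.7 kcal/mol apart; after the median is added the sum, 23.9 kcal/mol, stands 0.5 kcal/mol away, within the allowance. This step is itself among the 141 steps counted.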